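`C[C:6]1=[C:3](c2ccoc2)[C@H:9]2CC[C@@H:7]1[C:1]2=[O:4]`

I start with the drawing. C1 is a carbonyl carbon, double-bonded to O4, and it has two carbon neighbours, C7 and C9. Each neighbour is a ring carbon with one hydrogen. The next atoms along are C6, which carries a methyl group, and C3, which carries a furan ring. C3 and C6 share a double bond.

I write the step out: `C[C:6]1=[C:3](c2ccoc2)[C@H:9]2CC[C@@H:7]1[C:1]2=[O:4]>>C[C:6]1=[CH:7]CC[CH:9]=[C:3]1c1ccoc1.[C-:1]#[O+:4]`.

As drawn, from left to right, this step is a cheletropic loss of carbon monoxide from a cyclic ketone to a diene.

So C9-C1 breaks and C7-C1 breaks. C9-C3 rises to a double bond. C6-C7 rises to a double bond. C3-C6 drops to a single bond. C1-O4 rises to a triple bond, C1 leaves with O4 as carbon monoxide, and the furan ring stays on C3.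

I have one saddle point. How high is it? Is its height one number? What becomes of that number when I change the kind of energy, the level or the medium?

I fix a convention now. Unless something else is named, an energy here is an electronic energy at ωB97M-V/def2-TZVP on geometries from B3LYP-D3(BJ)/def2-SVP in the gas phase, and a barrier is counted from the reactant at its lowest located minimum.

On that footing the step faces a barrier in electronic energy above the reactant at its lowest located minimum at ωB97M-V/def2-TZVP//B3LYP-D3(BJ)/def2-SVP in the gas phase that comes to 40.2 kcal/mol.

Now the kind of energy. I add the vibrational zero point and have a barrier in electronic energy with zero-point energy above the reactant at its lowest located minimum at ωB97M-V/def2-TZVP//B3LYP-D3(BJ)/def2-SVP in the gas phase that comes to 37.7 kcal/mol. The next kind gives me a barrier in enthalpy above the reactant at its lowest located minimum at ωB97M-V/def2-TZVP//B3LYP-D3(BJ)/def2-SVP in the gas phase that comes to 38.1 kcal/mol.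

The free energy of activation is the difference in Gibbs free energy between the transition state and the reactant, the quantity that enters the rate of a step.

I write down a barrier in free energy (harmonic, 1 atm) above the reactant at its lowest located minimum at ωB97M-V/def2-TZVP//B3LYP-D3(BJ)/def2-SVP in the gas phase that comes to 37.2 kcal/mol. I change the standard state and have a barrier in free energy (harmonic, 1 M) above the reactant at its lowest located minimum at ωB97M-V/def2-TZVP//B3LYP-D3(BJ)/def2-SVP in the gas phase that comes to 37.2 kcal/mol. The low modes get their own treatment, and I note a barrier in free energy (low modes after Grimme, 1 atm) above the reactant at its lowest located minimum at ωB97M-V/def2-TZVP//B3LYP-D3(BJ)/def2-SVP in the gas phase that comes to 37.4 kcal/mol. With the standard state changed again, I settle on a barrier in free energy (low modes after Grimme, 1 M) above the reactant at its lowest located minimum at ωB97M-V/def2-TZVP//B3LYP-D3(BJ)/def2-SVP in the gas phase that comes to 37.4 kcal/mol.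

Next the level. I keep the geometries and swap the method. With the saddle point and the minima on both sides kept as optimised at B3LYP-D3(BJ)/def2-SVP, the barrier in electronic energy above the reactant at its lowest located minimum in the gas phase comes to 37.0 kcal/mol at B3LYP-D3(BJ)/def2-SVP, 38.4 kcal/mol at M06-2X/6-31G(d), 37.5 kcal/mol at M06-2X/def2-TZVP, 44.9 kcal/mol at ωB97X-D/def2-SVP and 40.2 kcal/mol at ωB97M-V/def2-TZVP.

I take the shifts one at a time. Set against B3LYP-D3(BJ)/def2-SVP, M06-2X/6-31G(d)//B3LYP-D3(BJ)/def2-SVP raises the barrier, counted from the reactant at its lowest located minimum, by 1.5 kcal/mol, both in electronic energy in the gas phase. Then the next. Set against B3LYP-D3(BJ)/def2-SVP, M06-2X/def2-TZVP//B3LYP-D3(BJ)/def2-SVP moves the barrier, counted from the reactant at its lowest located minimum, by 0.5 kcal/mol, which counts as about the same, both in electronic energy in the gas phase. Then the third. Set against B3LYP-D3(BJ)/def2-SVP, ωB97X-D/def2-SVP//B3LYP-D3(BJ)/def2-SVP raises the barrier, counted from the reactant at its lowest located minimum, by 7.9 kcal/mol, both in electronic energy in the gas phase.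

The medium comes last, with two continuum models for each of two solvents. Going from the gas phase to a conductor-like polarizable continuum model of acetonitrile at B3LYP-D3(BJ)/def2-SVP, in electronic energy, raises the barrier, counted from the reactant at its lowest located minimum, by 1.9 kcal/mol, and going from the gas phase to the SMD (solvation model based on density) continuum model of acetonitrile at B3LYP-D3(BJ)/def2-SVP, in electronic energy, raises the barrier, counted from the reactant at its lowest located minimum, by 2.9 kcal/mol. Going from the gas phase to a conductor-like polarizable continuum model of toluene at B3LYP-D3(BJ)/def2-SVP, in electronic energy, raises the barrier, counted from the reactant at its lowest located minimum, by 1.1 kcal/mol, and going from the gas phase to the SMD (solvation model based on density) continuum model of toluene at B3LYP-D3(BJ)/def2-SVP, in electronic energy, raises the barrier, counted from the reactant at its lowest located minimum, by 2.1 kcal/mol.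

Now I look at where the step leads.

The path ends with a reaction energy in electronic energy between the minima at the two ends of the path at B3LYP-D3(BJ)/def2-SVP in the gas phase that comes to 10.6 kcal/mol.

I close on a reaction energy in electronic energy between the minima at the two ends of the path at ωB97M-V/def2-TZVP//B3LYP-D3(BJ)/def2-SVP in the gas phase that comes to 8.2 kcal/mol.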